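In `COc1ccccc1[SiH2:9][CH2:8][C:5]#[N:3]>>COc1ccccc1[SiH2:9][N:3]=[C:5]=[CH2:8]`, Si9-N3 has to form and Si9-C8 has to break, as Si9 passes from C8 to N3 at the far end of the cyano group. Along this path C8-C5 rises to a double bond, and C5-N3 goes from a triple bond to a double bond.

The reactant drawn there is `COc1ccccc1[SiH2:9][CH2:8][C:5]#[N:3]`, with a 2-methoxyphenyl group on Si9. The second member, `COC(=O)c1ccc([SiH2:9][CH2:8][C:5]#[N:3])cc1`, carries a 4-(methoxycarbonyl)phenyl group on that atom and differs in that group alone. The varied group thus stands directly on Si9, the atom that gains one bond and loses another, while C8, C5 and N3 bear the same atoms in both reactants. What does this exchange do to the barrier? What does it do to the two bonds at Si9 at the saddle point? The discussion below concerns these two members alone.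

In what follows, unless something else is named, barriers are counted from the reactant at its lowest located minimum and given in electronic energy, in the gas phase, at ωB97M-V/def2-TZVP//B3LYP-D3(BJ)/def2-SVP. In the calculation, going from the 2-methoxyphenyl member to the 4-(methoxycarbonyl)phenyl member lowers the barrier in electronic energy above the reactant at its lowest located minimum at ωB97M-V/def2-TZVP//B3LYP-D3(BJ)/def2-SVP in the gas phase by 4.5 kcal/mol, from 56.0 kcal/mol to 51.5 kcal/mol.

Attention now turns to the two transition states, and for these, by bond order is meant the Wiberg bond order in the IAO basis, by charge the IAO charge, at B3LYP-D3(BJ)/def2-SVP. How long is the breaking bond Si9-C8 in each structure? Si9-C8 at the transition state of the 4-(methoxycarbonyl)phenyl member, 2.39 Å, is shorter than that bond at the transition state of the 2-methoxyphenyl member, 2.43 Å. The forming bond Si9-N3 is the next to examine, together with the charges at the two ends of the migrating framework. The two members are about the same in the Si9-N3 distance, the charge on C8 and the charge on N3, all at the transition state.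

Which of the two bonds at Si9 has come further in each member? At the transition state of the 2-methoxyphenyl member, Si9-C8 is further along than Si9-N3, and Si9-C8 is further along than Si9-N3 at the transition state of the 4-(methoxycarbonyl)phenyl member. As for the place of the saddle point between reactant and product, the transition state is central in both members.

What charge sits on Si9, the atom that carries the varied group? The optimised structures show a charge of 0.98 e on Si9 at the transition state of the 2-methoxyphenyl member and a charge of 0.96 e on Si9 at the transition state of the 4-(methoxycarbonyl)phenyl member.

Each step ends at its product, `[CH2:8]=[C:5]=[N:3][SiH2:9]c1ccccc1OC` and `[CH2:8]=[C:5]=[N:3][SiH2:9]c1ccc(C(=O)OC)cc1`, with Si9 now bonded to N3. For these end points, the reaction energy in electronic energy between the reactant and the product, each at its lowest located minimum at ωB97M-V/def2-TZVP//B3LYP-D3(BJ)/def2-SVP in the gas phase for the 2-methoxyphenyl member, 10.8 kcal/mol, and that for the 4-(methoxycarbonyl)phenyl member, 10.3 kcal/mol, are about the same.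

Beside the pair of barriers given earlier stands a second pair: the barrier in electronic energy above the reactant at its lowest located minimum at B3LYP-D3(BJ)/def2-SVP in the gas phase for the 2-methoxyphenyl member, 59.2 kcal/mol, is higher than that for the 4-(methoxycarbonyl)phenyl member, 54.7 kcal/mol.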